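`NC(=O)[CH2:7]/[CH:3]=[CH:1]\[CH:4]=[CH:6]/[CH:5]=[CH2:10]`

I start with what is drawn. Two molecules, one chain: C7, C3, C1, C4, C6, C5, C10. The first is the carbamoyl member, `[CH2:10]=[CH:5]/[CH:6]=[CH:4]\[CH:1]=[CH:3]/[CH2:7]C(N)=O`. The second is the trifluoromethyl member, `[CH2:10]=[CH:5]/[CH:6]=[CH:4]\[CH:1]=[CH:3]/[CH2:7]C(F)(F)F`. C7 carries H7 and the group that varies. C10 is a methylene end. I commit to the event: H7 leaves one end of the chain and lands on the other. H7-C7 breaks. H7-C10 forms. C7-C3, C1-C4 and C6-C5 each rise to a double bond. C3-C1, C4-C6 and C5-C10 each drop to a single bond. The varied group stands on C7 itself, an atom that loses a bond.

What does that group do to the barrier? I take the forecaster's reasoning here. The forecaster reasoned that the carbamoyl group could delocalize whatever builds up at C7 as that carbon flattens. It expected part of the conjugation in the product to be felt at the transition state already. The trifluoromethyl group was thought to offer no delocalization at all. The forecaster concluded that the carbamoyl member would have the lower barrier. It expected a limited gap between the two, since the stabilization would be shared along the chain and only partly developed at the saddle point.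

I need energies now. What follows is electronic energy at ωB97M-V/def2-TZVP on geometries from B3LYP-D3(BJ)/def2-SVP in the gas phase wherever nothing else is named, with each barrier counted from the reactant at its lowest located minimum. Now the order of the two barriers. The blind forecast that the carbamoyl member would have the lower barrier holds: the barrier in electronic energy above the reactant at its lowest located minimum at ωB97M-V/def2-TZVP//B3LYP-D3(BJ)/def2-SVP in the gas phase for the trifluoromethyl member, 28.1 kcal/mol, is higher than that for the carbamoyl member, 25.7 kcal/mol. On the size of the gap, the blind forecast of 2.5 kcal/mol for the gap by which the carbamoyl member would lie below the other, both barriers taken in electronic energy above the reactant at its lowest located minimum at ωB97M-V/def2-TZVP//B3LYP-D3(BJ)/def2-SVP in the gas phase, came out 0.1 kcal/mol too large, which counts as a hit. Going from one group to the other on C7, the barrier in electronic energy above the reactant at its lowest located minimum at ωB97M-V/def2-TZVP//B3LYP-D3(BJ)/def2-SVP in the gas phase of the trifluoromethyl member lies 2.4 kcal/mol above that of the carbamoyl member.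

Next I look inside the saddle points. I ask about H7-C7, where the group sits, and then about H7-C10 at the other end. By bond order is meant the Wiberg bond order in the IAO basis, at B3LYP-D3(BJ)/def2-SVP. I take the carbamoyl member. At the transition state of the carbamoyl member, H7-C7 and H7-C10 are about equally far along. Now the trifluoromethyl member. At the transition state of the trifluoromethyl member, H7-C7 and H7-C10 are about equally far along. The transition state is central in both members. I set the two saddle points side by side. The two members are about the same in the mean share of their change in bond order that the two forming and breaking bonds have made, the share of its change in bond order that H7-C10 has made, the share of its change in bond order that H7-C7 has made and the synchronicity, all at the transition state.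

Where does the step end? On the product side C7 sits on a double bond in both members. The reaction energy in electronic energy between the separate, relaxed molecules of the two sides at ωB97M-V/def2-TZVP//B3LYP-D3(BJ)/def2-SVP in the gas phase for the trifluoromethyl member, -0.2 kcal/mol, is higher than that for the carbamoyl member, -3.2 kcal/mol. One check remains, the pair of barriers at the level of the geometries. The barrier in electronic energy above the reactant at its lowest located minimum at B3LYP-D3(BJ)/def2-SVP in the gas phase for the carbamoyl member, 18.9 kcal/mol, is lower than that for the trifluoromethyl member, 21.2 kcal/mol.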